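Let us begin where the forecaster began. The forecaster could see the two structures, the bonds that change, the level and the medium; it could see no number from the calculation. You have the same view now: `[H]/N=[C:5](/C)[C:9](=C)[CH:1]=[C:4](C)C>>[H]/N=[C:5](/C)[C:4](C)(C)[CH:1]=[C:9]=C`. What can you read off it? In the reactant C5 is an imine carbon with a methyl group, and it is bonded to C9. C9 carries a methylene end and is also bonded to C1, and C1 is double-bonded to C4, which bears two methyl groups. In the product C5 is bonded to C4, and C4 now bears C5, both methyl groups and C1. So C5-C4 forms and C5-C9 breaks. C4-C1 drops to a single bond and C9-C1 rises to a double bond, and that leaves C9 with two double bonds, an allene.

How hard should such a shift be? The forecaster reasoned that a carbon group moving between the ends of a three-carbon array would be costly in itself. It pictured C5 bonded to both C9 and C4 in a ring of four atoms, with a poor orbital match at those two ends. The imine nitrogen and its pi bond should help somewhat, but the forecaster judged that the shift would stay hard. The forecaster argued that the new bond at C4 would create a quaternary centre. The cumulated double bonds at C9 should add a further cost. The forecaster concluded that these costs would make for a hard climb.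

And the bonds at the saddle point? The forecaster expected C5-C4 and C5-C9 to be long and roughly comparable at the transition state. It expected C5-C4 to be slightly longer than C5-C9. One bond should be about as far made as the other is broken. The forecaster judged that the saddle point would stand near the middle of the path.

Now to the calculation, and to the height of the climb. What follows is electronic energy at M06-2X/def2-TZVP on geometries from B3LYP-D3(BJ)/def2-SVP in the gas phase wherever nothing else is named, with each barrier counted from the minimum at the reactant end of the path. How high is it, then? Keeping the structures of the saddle point and of the minima on both sides as B3LYP-D3(BJ)/def2-SVP gave them, the barrier in electronic energy above the minimum at the reactant end of the path in the gas phase is 93.4 kcal/mol at B3LYP-D3(BJ)/def2-SVP, 99.2 kcal/mol at ωB97M-V/def2-TZVP and 96.0 kcal/mol at M06-2X/def2-TZVP. The blind forecast of 39.0 kcal/mol for the barrier in electronic energy above the minimum at the reactant end of the path at M06-2X/def2-TZVP//B3LYP-D3(BJ)/def2-SVP in the gas phase came out 57.0 kcal/mol too low. And what separates the two ends of the path? For those you get a reaction energy in electronic energy between the minima at the two ends of the path at M06-2X/def2-TZVP//B3LYP-D3(BJ)/def2-SVP in the gas phase that comes to 15.3 kcal/mol.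

Next, the geometry. What kind of point is the saddle? It has a single imaginary frequency of 504i cm-1. Take the breaking bond: you find C5-C9 at 1.50 Å at the reactant end of the path and C5-C9 at 2.15 Å at the transition state. The forecast of 2.10 Å for C5-C9 came out 0.05 Å too short, which counts as a hit. Turn to the bond being made: the optimised structures give C5-C4 at 1.55 Å at the product end of the path and C5-C4 at 2.21 Å at the transition state. The forecast of 2.20 Å for C5-C4 came out 0.01 Å too short, which counts as a hit. Side by side, C5-C9 at the transition state, 2.15 Å, is shorter than C5-C4, 2.21 Å. The imaginary mode tells you which bond moves in the crossing. C5-C4 makes up 43% of the stretching of the two forming and breaking bonds in the imaginary mode, and C5-C9 makes up 57% of the stretching of the two forming and breaking bonds in the imaginary mode.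

How far has each bond come at that point? You need one convention for that: by bond order is meant the Wiberg bond order in the IAO basis, by charge the IAO charge, at B3LYP-D3(BJ)/def2-SVP. The saddle point has C5-C4 with a bond order of 0.25 at the transition state and C5-C9 with a bond order of 0.26. Along the chain you meet C9-C1 with a bond order of 1.24 and C4-C1 with a bond order of 1.16. C5-C4 has covered 25% of the way to its product bond order, and C5-C9 has covered 76% of the way to its product bond order. C5-C9 is further along than C5-C4 at the transition state. So the breaking runs ahead of the making, against the forecaster's guess that the two would be about equally far along.

What about the charges? The migrating carbon shows a charge of 0.18 e on C5 at the reactant end of the path and a charge of 0.25 e on C5 at the transition state. The receiving carbon shows a charge of 0.05 e on C4 at the reactant end of the path and a charge of -0.04 e on C4 at the transition state.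

How does the whole shift run? The path runs in one stage. On average the two forming and breaking bonds stand at 50% of their change in bond order at the transition state. The saddle point also has a synchronicity of 0.50 at the transition state. The blind forecast that the transition state would be central holds: the saddle point is central.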